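How high is the barrier of the step `C/[CH:7]=[CH:9]\C.C[N:3](O)[C:5](=O)O>>C[C@H:7]([C@H:9](C)[C:5](=O)O)[N:3](C)O`, and what does its transition state look like?

The forecaster pictured a cycloaddition-like exchange that should be thermally disfavoured. It reasoned that the old bonds would have to stretch before the new ones could pay back the cost. The forecaster argued that the lone pair on N3 would donate into C5 in the reactant, which would strengthen the bond to be broken and make stretching it dearer. It expected some charge separation at the transition state, and it thought the gas phase would offer no relief for that. The forecaster inferred its figure for the barrier from these costs. For the geometry, it expected N3-C5 to be stretched at the transition state. It expected N3-C7 to be somewhat longer than N3-C5 because carbon-carbon bond formation at C5 and C9 should run ahead. Bond making and bond breaking should be about equally far on, so the transition state should sit central.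

The structures give the frame of the answer. Partner A is `C[N:3](O)[C:5](=O)O`, which bears N3 and C5, and partner B is `C/[CH:7]=[CH:9]\C`, which bears C7 and C9. In partner A, N3 carries a methyl group and a hydroxyl group and is bonded to C5, which bears a carbonyl oxygen and a second hydroxyl group. In partner B, C7 and C9 are joined by the double bond, and each carries a methyl group. N3-C5 breaks, C5-C9 forms, N3-C7 forms and C9-C7 drops to a single bond. The reacting atoms N3, C5, C9 and C7 form a ring of four atoms at the transition state.

The frontier orbitals of the two partners come next. The calculation places the HOMO of partner B at -6.6 eV at B3LYP-D3(BJ)/def2-SVP and the LUMO of partner A at 0.9 eV at B3LYP-D3(BJ)/def2-SVP. The gap from the HOMO of partner A to the LUMO of partner B at B3LYP-D3(BJ)/def2-SVP, 7.5 eV, and the gap from the HOMO of partner B to the LUMO of partner A at B3LYP-D3(BJ)/def2-SVP, 7.5 eV, are about the same.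

The energy of the step is the next question. Barriers are counted from the separated molecules; unless something else is named they are given in electronic energy, in the gas phase, at ωB97M-V/def2-TZVP//B3LYP-D3(BJ)/def2-SVP. One look at the cost comes from taking the saddle point apart into its two distorted partners: the 39.2 kcal/mol of electronic energy to distort partner A, the 11.9 kcal/mol of electronic energy to distort partner B and the electronic interaction energy of -7.8 kcal/mol between them add up to the barrier of 43.3 kcal/mol in electronic energy above the separated molecules at B3LYP-D3(BJ)/def2-SVP in the gas phase. The electronic distortion energy of partner B at B3LYP-D3(BJ)/def2-SVP in the gas phase, 11.9 kcal/mol, is smaller than that of partner A, 39.2 kcal/mol. The calculation's answer on the height of the step is a barrier in electronic energy above the separated molecules at ωB97M-V/def2-TZVP//B3LYP-D3(BJ)/def2-SVP in the gas phase that comes to 47.8 kcal/mol. The blind forecast of 55.0 kcal/mol for the barrier in electronic energy above the separated molecules at ωB97M-V/def2-TZVP//B3LYP-D3(BJ)/def2-SVP in the gas phase came out 7.2 kcal/mol too high.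

Now the geometry of the saddle point. The computed geometry has N3-C7 measuring 2.10 Å at the transition state. The forecast of 2.10 Å for N3-C7 came out exactly right, which counts as a hit. Next comes N3-C5 measuring 1.36 Å at the reactant end of the path, then N3-C5 measuring 1.55 Å at the transition state. The forecast of 2.00 Å for N3-C5 came out 0.45 Å too long. The same geometry has C5-C9 measuring 1.97 Å, and then comes C5-C9 measuring 1.52 Å at the product end of the path.

How far has each bond come? Bond orders are Wiberg bond orders in the IAO basis, at B3LYP-D3(BJ)/def2-SVP. The forming bonds carry a bond order of 0.44 for C5-C9 at the transition state and a bond order of 0.34 for N3-C7. The old bonds keep a bond order of 0.80 for N3-C5 and a bond order of 1.32 for C9-C7. Measured against the whole change, C5-C9 stands at 47% of its change in bond order, N3-C7 stands at 35% of its change in bond order and N3-C5 stands at 31% of its change in bond order. C5-C9 is further along than N3-C5 at the transition state, and along the path N3-C5 lags behind C5-C9. At the transition state, N3-C7 and N3-C5 are about equally far along. The path runs in one stage, and on average the three forming and breaking bonds stand at 38% of their change in bond order at the transition state. The blind forecast that the transition state would be central does not hold: the transition state is early.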